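`c1ccc([C:2]([CH:9]=[C:10]=[O:8])=[O:5])cc1.CO[C:6]#[CH:3]>>CO[c:6]1[o:5][c:2](-c2ccccc2)[cH:9][c:10](=[O:8])[cH:3]1`

`c1ccc([C:2]([CH:9]=[C:10]=[O:8])=[O:5])cc1.Cl[C:6]#[CH:3]>>Cl[c:6]1[o:5][c:2](-c2ccccc2)[cH:9][c:10](=[O:8])[cH:3]1`

The two reactions drawn here belong to one class: read from left to right, each is a [4+2] cycloaddition of an alpha-oxoketene with an alkyne to a 4H-pyran-4-one.

One group separates the two drawings: the methoxy member has a methoxy group on C6 of the alkyne, and the chloro member has a chlorine atom there. The alpha-oxoketene is the same molecule in both reactions. Its ketene unit runs from C9 through C10 to O8, and C9 is joined to C2, a ketone carbon that holds O5 and a phenyl ring. In the alkyne, C6 is triple-bonded to C3, and C3 carries a hydrogen atom.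

The same two bonds form in both members. O5-C6 joins the ketone oxygen to the alkyne carbon that bears the changed group, and C10-C3 joins the central ketene carbon to the alkyne carbon that bears the hydrogen. No bond breaks outright. O5-C2 drops to a single bond, C9-C10 drops to a single bond, C2-C9 rises to a double bond, and C6-C3 drops to a double bond. The changed group therefore sits directly on an atom that gains a bond.

Each product is a six-membered ring with one oxygen atom in it. The ring runs O5, C2, C9, C10, C3, C6 and back to O5, with O8 on C10 and the phenyl ring on C2. The methoxy member ends as `COc1cc(=O)cc(-c2ccccc2)o1`, the chloro member as `O=c1cc(Cl)oc(-c2ccccc2)c1`.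

For either member a barrier is the height above the separated molecules; every barrier below is an electronic energy in the gas phase; one set of geometries, from B3LYP-D3(BJ)/def2-SVP, serves both levels; two barriers that lie 1.0 kcal/mol or less apart count as too close to call. At B3LYP-D3(BJ)/def2-SVP the barrier is 3.0 kcal/mol for the methoxy member and 15.0 kcal/mol for the chloro member; the gap is 12.0 kcal/mol, and the lower barrier is the methoxy member's. For the methoxy member the barrier at ωB97M-V/def2-TZVP is 9.9 kcal/mol, for the chloro member it is 22.8 kcal/mol: the methoxy member has the lower barrier, by 12.9 kcal/mol. The methoxy member's barrier moves by +6.9 kcal/mol from B3LYP-D3(BJ)/def2-SVP to ωB97M-V/def2-TZVP, the chloro member's by +7.8 kcal/mol: the gap (the chloro member's barrier less the methoxy member's) goes from +12.0 kcal/mol to +12.9 kcal/mol and so moves by 0.9 kcal/mol. For the 299 pairs counted in this class, which 216 reactions make up, 7.6 kcal/mol is the median size of a barrier's move and 0.5 kcal/mol that of a gap's; eight of ten gaps move by 0.9 kcal/mol or less; where the gap is called at B3LYP-D3(BJ)/def2-SVP, in 196 pairs, the order holds at ωB97M-V/def2-TZVP in 168, turns in none and is too close to call in 28; this pair is among those counted. When a further pair of the class is taken up, the gap at B3LYP-D3(BJ)/def2-SVP stands for the gap at ωB97M-V/def2-TZVP, give or take 0.9 kcal/mol in eight cases of ten; a single barrier is another matter: its median move, 7.6 kcal/mol, is at least twice the gap's, 0.5 kcal/mol; these numbers leave aside how near either level comes to the truth. Here the gap moves by 0.9 kcal/mol, which is within the allowance of 0.9 kcal/mol; the order of the two holds, with the methoxy member the lower at B3LYP-D3(BJ)/def2-SVP as at ωB97M-V/def2-TZVP.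

How often such an estimate holds was counted on some computed cases of the class; for further cases it may hold less often.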